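What can be read off the drawing before anything is worked out? The reaction of the trifluoromethyl member is `FC(F)(F)[C:6]([CH:9]=[C:1]=[O:7])=[O:3].C1C[C:4](=[O:5])C1>>FC(F)(F)[C:6]1=[CH:9][C:1](=[O:7])[O:5][C:4]2(CCC2)[O:3]1`. The varied group stands on C6, and the ketone `[O:5]=[C:4]1CCC1` is common to both members. In the other member the ketene is `[O:7]=[C:1]=[CH:9][C:6](=[O:3])c1cccc(Cl)c1`, with the 3-chlorophenyl group on C6. Two bonds form, O3-C4 and C1-O5. C6 belongs to neither of them. It is bonded directly to O3, and C9 stands between it and C1. The product `O=C1C=C(C(F)(F)F)OC2(CCC2)O1` has a six-membered ring.

What could be said from the structures alone? The forecaster reasoned that the approach of O5 to C1 would set the barrier. It reasoned that the trifluoromethyl group would pull electron density out of the conjugated ketene by induction and would make C1 a better electrophile. The forecaster thought that the 3-chlorophenyl group would withdraw only mildly, and that its ring would spread the electron deficiency away from C1. The forecaster concluded that the trifluoromethyl member should have the lower barrier, and that a definite gap should separate the two members.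

Energies are needed now. Unless something else is named, an energy here is an electronic energy at ωB97M-V/def2-TZVP on geometries from B3LYP-D3(BJ)/def2-SVP in the gas phase, and a barrier is counted from the separated molecules. First the order of the two members. The blind forecast that the trifluoromethyl member would have the lower barrier holds: the barrier in electronic energy above the separated molecules at ωB97M-V/def2-TZVP//B3LYP-D3(BJ)/def2-SVP in the gas phase for the 3-chlorophenyl member, 2.4 kcal/mol, is higher than that for the trifluoromethyl member, 0.5 kcal/mol. Then the size of the gap: the blind forecast of 2.5 kcal/mol for the gap by which the trifluoromethyl member would lie below the other, both barriers taken in electronic energy above the separated molecules at ωB97M-V/def2-TZVP//B3LYP-D3(BJ)/def2-SVP in the gas phase, came out 0.6 kcal/mol too large, which counts as a hit. What is the gap itself? The barrier in electronic energy above the separated molecules at ωB97M-V/def2-TZVP//B3LYP-D3(BJ)/def2-SVP in the gas phase of the 3-chlorophenyl member lies 1.9 kcal/mol above that of the trifluoromethyl member.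

What has to be known next is the state of the bonds at the transition state. By bond order is meant the Wiberg bond order in the IAO basis, at B3LYP-D3(BJ)/def2-SVP. The transition state is early in both members.

The group stands on C6, and C6 is bonded to O3. The bond to ask about then is O3-C4. The two members are about the same in the O3-C4 distance and the share of its change in bond order that O3-C4 has made, all at the transition state. That leaves C1-O5: how long is it in each member? C1-O5 at the transition state of the trifluoromethyl member, 1.84 Å, is shorter than that bond at the transition state of the 3-chlorophenyl member, 1.91 Å. And how far has it come in bond order? The share of its change in bond order that C1-O5 has made at the transition state of the 3-chlorophenyl member, 32%, is smaller than that at the transition state of the trifluoromethyl member, 38%.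

The two bonds of one member can also be set beside each other. At the transition state of the trifluoromethyl member, O3-C4 is less advanced than C1-O5, and O3-C4 at the transition state of the trifluoromethyl member, 2.27 Å, is longer than C1-O5, 1.84 Å. In the 3-chlorophenyl member, C1-O5 at the transition state of the 3-chlorophenyl member, 1.91 Å, is shorter than O3-C4, 2.25 Å.

Where does the step end in each member? The reaction energy in electronic energy between the separate, relaxed molecules of the two sides at ωB97M-V/def2-TZVP//B3LYP-D3(BJ)/def2-SVP in the gas phase for the trifluoromethyl member, -29.1 kcal/mol, and that for the 3-chlorophenyl member, -29.5 kcal/mol, are about the same.

And the C1-O5 distance at the transition state, set beside the barrier?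

In this pair the lower barrier in electronic energy above the separated molecules at ωB97M-V/def2-TZVP//B3LYP-D3(BJ)/def2-SVP in the gas phase goes with the shorter C1-O5 distance at the transition state.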